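Which bonds have to be made and broken in `C[BH-:1](C)[O+:4]=[CH:9]CC1OCCO1>>C[B:1](C)[O:4][CH2:9]CC1OCCO1`?

The bond H1-C9 has to be made, and the bond B1-H1 has to be broken. As drawn, from left to right, this step is a hydride shift from boron to carbon in the Lewis adduct of a borane and a carbonyl compound. Let us take the two sides in turn. On the left stands a single molecule, the adduct, and its carbonyl partner is an aldehyde. B1 carries a formal negative charge and four substituents: two methyl groups, H1 and O4. O4 carries a formal positive charge and is joined to C9 by a double bond. C9 bears one hydrogen of its own and a methylene group. That methylene group is attached to a ring of five atoms, three carbons and two oxygens, at the carbon between the two oxygens. On the right stands a single neutral molecule, with no formal charge on any atom. B1 has three substituents: two methyl groups and O4. C9-O4 drops to a single bond. C9 bears the former H1 and its own hydrogen, and is now a methylene carbon. The chain from O4 to the ring runs through two methylene groups.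

All energies are electronic energies in the gas phase; reaction energies are differences between the reactant and the product, each at its lowest located minimum; one set of geometries, optimised at B3LYP-D3(BJ)/def2-SVP, serves both levels. This step's reaction energy is -47.5 kcal/mol at B3LYP-D3(BJ)/def2-SVP and -45.6 kcal/mol at B3LYP-D3(BJ)/def2-TZVP; the shift is +1.9 kcal/mol. Over 253 counted steps of this class, the shift has its median at +1.1 kcal/mol; +0.3 kcal/mol to +1.5 kcal/mol holds eight of ten; this step, one of those counted, lies over that span. As to a further step of the class, the class's rule gives its reaction energy at B3LYP-D3(BJ)/def2-TZVP as the one at B3LYP-D3(BJ)/def2-SVP plus 1.1 kcal/mol, usually to within 0.8 kcal/mol, as far as that span reaches from the median; the margin is on the shift between the two levels alone, not on how accurate either level is. On this step: -47.5 kcal/mol plus 1.1 kcal/mol gives -46.4 kcal/mol; the calculation at B3LYP-D3(BJ)/def2-TZVP has -45.6 kcal/mol, 0.8 kcal/mol away, inside the margin; a step beyond the span's end nearer the median can still lie inside the margin, which is the span's longer side.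

How often such an estimate holds was counted on some computed cases of the class; for further cases it may hold less often.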